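How much does the barrier of this step depend on the kind of calculation, and what do I allow for on a next step of its kind? Start with the drawing and the groups on the reacting atoms: `C[NH:3][NH:1][CH:9](N)[CH2:4]C>>C/[N:3]=[NH+:1]/[CH-:9]N.C[CH3:4]`. A class here gathers steps in which the same bonds change; in this step a carbon-hydrogen bond forms, a carbon-carbon bond breaks, a hydrogen-nitrogen bond breaks and a nitrogen-nitrogen single bond becomes a double bond; its fellow members are steps that start from one molecule, from a public data set, recomputed here. Membership goes by the changing bonds and by which of them share an atom, not by what else the molecule bears; the largest member has 10 non-hydrogen atoms.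

The reactant is an open chain with two linked nitrogen atoms and no formal charge. N3 carries a methyl group and the hydrogen H3, and it is bonded to N1. N1 carries one hydrogen of its own and links N3 to C9. C9 bears an amino group, one hydrogen, N1 and C4. C4 is a methylene carbon with a methyl group on it, which makes it part of an ethyl group on C9.

In this step C9-C4 breaks and N3-H3 breaks, and C4-H3 forms. At the saddle point N3, H3, C4, C9 and N1 stand in a ring of five atoms. C4 leaves with its methyl group and H3 as ethane, `CC`. In the other product, `C/[N:3]=[NH+:1]/[CH-:9]N`, N1-N3 rises to a double bond; N3 now bears the methyl group alone, N1 bears its hydrogen and a formal positive charge, and C9 bears the amino group, its hydrogen and a formal negative charge.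

Gas phase, electronic energies, barriers from the minimum at the reactant end of the path; the geometries come from B3LYP-D3(BJ)/def2-SVP. 61.3 kcal/mol at B3LYP/def2-SVP, 60.4 kcal/mol at B3LYP-D3(BJ)/def2-SVP: this step's barrier moves by -0.9 kcal/mol between the two. Eight of ten of the 57 steps of its class computed alike show a move between -0.9 kcal/mol and +0.3 kcal/mol, with a median of -0.4 kcal/mol: this step lies at the lower edge of that span. A small median move, -0.4 kcal/mol: the allowance is what to mind; for a next step of this class computed alike, add the class's median to its barrier at B3LYP/def2-SVP and allow 0.7 kcal/mol either way for the barrier at B3LYP-D3(BJ)/def2-SVP: it held in eight of ten or more of these steps. Taken as it is, this step's barrier at B3LYP/def2-SVP misses the one at B3LYP-D3(BJ)/def2-SVP by 0.9 kcal/mol; with the median added it reads 60.9 kcal/mol and misses by 0.5 kcal/mol: within the allowance. The 57 steps counted include this step. B3LYP-D3(BJ)/def2-SVP puts this step's barrier too low: on the same geometries ωB97M-V/def2-TZVP gives 69.2 kcal/mol.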